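Let us begin with what the two paths share. Both start from the same pair of molecules, so keep them in front of you. One is `C1CC1[N+:5](=[CH2:6])[O-:9]`: a cyclopropyl group on N5, a double bond from N5 to the methylene end C6, and O9 on the same nitrogen. N5 carries the formal plus charge and O9 the formal minus. The other is `COC(=O)CC[C:7]#[CH:1]`: a chain ending in the ester group is attached at C7, and a triple bond runs from C7 to C1, which carries a hydrogen.

What must happen to these atoms on any path? C6 and O9 are the two ends that reach out, and C7 and C1 are the two carbons they reach for. Each end takes one carbon, and a new ring closes with five atoms in it: C6, N5, O9, C1 and C7. C6-N5 drops to a single bond. The triple bond between C7 and C1 becomes a double bond. The cyclopropyl group stays on N5, and the ester chain stays on C7.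

Where, then, is the fork? It lies in who pairs with whom. One path joins the substituted carbon to carbon: `C1CC1[N+:5](=[CH2:6])[O-:9].COC(=O)CC[C:7]#[CH:1]>>COC(=O)CC[C:7]1=[CH:1][O:9][N:5](C2CC2)[CH2:6]1`. Here C6-C7 forms and O9-C1 forms, and you arrive at `COC(=O)CCC1=CON(C2CC2)C1`, with the oxygen on the carbon that carries the hydrogen. The rival path joins the substituted carbon to oxygen: `C1CC1[N+:5](=[CH2:6])[O-:9].COC(=O)CC[C:7]#[CH:1]>>COC(=O)CC[C:7]1=[CH:1][CH2:6][N:5](C2CC2)[O:9]1`. Here C6-C1 forms and O9-C7 forms, and you arrive at `COC(=O)CCC1=CCN(C2CC2)O1`, with the oxygen on the carbon that carries the chain. The atoms are the same and the ring size is the same; the pairing is swapped.

That leaves three things open. How far have the new bonds come at each transition state? How high is each barrier? And can the calculation separate the two paths at all?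

At each transition state the reacting atoms form a ring of five atoms. How far along is each new bond? You measure that by bond order, and bond orders are Wiberg bond orders in the IAO basis, at B3LYP-D3(BJ)/def2-SVP. Take the path with the substituted carbon at carbon. C6-C7 stands at 37% of its change in bond order at the transition state of the substituted carbon at carbon path, and O9-C1 stands at 30% of its change in bond order. For the pair, on average the two forming bonds stand at 34% of their change in bond order.

Now walk the rival path, with the substituted carbon at oxygen. C6-C1 stands at 40% of its change in bond order at the transition state of the substituted carbon at oxygen path, and O9-C7 stands at 26% of its change in bond order. For that pair, on average the two forming bonds stand at 33% of their change in bond order.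

How high must the system climb from the two molecules? Unless something else is named, barriers are counted from the separated molecules and given in electronic energy, in the gas phase, at ωB97M-V/def2-TZVP//B3LYP-D3(BJ)/def2-SVP. Laid side by side, the barrier in electronic energy above the separated molecules at ωB97M-V/def2-TZVP//B3LYP-D3(BJ)/def2-SVP in the gas phase on the substituted carbon at oxygen path, 12.6 kcal/mol, and that on the substituted carbon at carbon path, 13.3 kcal/mol, are about the same. How far apart are they? The barrier in electronic energy above the separated molecules at ωB97M-V/def2-TZVP//B3LYP-D3(BJ)/def2-SVP in the gas phase of the substituted carbon at carbon path and that of the substituted carbon at oxygen path lie 0.7 kcal/mol apart, which counts as about the same. And the verdict? The substituted carbon at oxygen path and the substituted carbon at carbon path lie too close to name a winner.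

Now look at the transition states themselves, one question at a time. How do the two paths compare in the progress of their forming bonds? The mean share of their change in bond order that the two forming bonds have made at the transition state of the substituted carbon at oxygen path, 33%, and that at the transition state of the substituted carbon at carbon path, 34%, are about the same. Where do the transition states stand along the way? The transition state is early in both paths. How evenly do the two new bonds share the work in each case? The synchronicity at the transition state of the substituted carbon at carbon path, 0.90, is larger than that at the transition state of the substituted carbon at oxygen path, 0.80.

Turn next to the two products you drew at the start. What does each path release on reaching its ring? The reaction energy in electronic energy between the separate, relaxed molecules of the two sides at ωB97M-V/def2-TZVP//B3LYP-D3(BJ)/def2-SVP in the gas phase on the substituted carbon at carbon path, -49.8 kcal/mol, is higher than that on the substituted carbon at oxygen path, -52.7 kcal/mol.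

You can now read a second pair of barriers beside the first. The barrier in electronic energy above the separated molecules at B3LYP-D3(BJ)/def2-SVP in the gas phase on the substituted carbon at carbon path, 7.5 kcal/mol, is higher than that on the substituted carbon at oxygen path, 6.3 kcal/mol.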